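I start with the drawing: `CCC[C@H](C)[CH:6]=[O+:4][BH-:3](C)C>>CCC[C@H](C)[CH2:6][O:4][B:3](C)C`. C6 is the carbon of the former carbonyl group. It carries one hydrogen and a chain whose first carbon is a stereocentre with a methyl group, a propyl chain and a hydrogen on it. O4 sits next to C6 and bridges it to B3. B3 carries two methyl groups and H3. O4 has a formal plus charge and B3 a formal minus charge.

Now I compare the two sides. On the right, the former H3 sits on C6, which now has two hydrogens, and O4 and B3 have no formal charge. The H3-C6 bond forms and the B3-H3 bond breaks. C6-O4 drops to a single bond. B3-O4 is drawn single on both sides. The stereocentre is drawn alike on both sides, and none of its bonds is touched.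

As drawn, from left to right, this step is a hydride shift from boron to carbon in the Lewis adduct of a borane and a carbonyl compound.

I fix the structures next. The calculation located the saddle point and the minima on both sides at B3LYP-D3(BJ)/def2-SVP. Every other level is a single point on those geometries. Two questions are open. How high is the barrier to moving H3 from B3 to C6? And how far does that number differ from level to level?

Read every energy as electronic energy at B3LYP-D3(BJ)/def2-SVP in the gas phase unless the sentence names something else, and every barrier as measured from the reactant at its lowest located minimum.

I take the shifts before the barriers. I begin with ωB97X-D/def2-SVP, where the basis set stays and the functional is swapped. Set against B3LYP-D3(BJ)/def2-SVP, ωB97X-D/def2-SVP//B3LYP-D3(BJ)/def2-SVP moves the barrier, counted from the reactant at its lowest located minimum, by 0.1 kcal/mol, which counts as about the same, both in electronic energy in the gas phase.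

Next I keep that functional and take the other basis set, which brings me to ωB97X-D/def2-TZVP. Set against B3LYP-D3(BJ)/def2-SVP, ωB97X-D/def2-TZVP//B3LYP-D3(BJ)/def2-SVP moves the barrier, counted from the reactant at its lowest located minimum, by 0.7 kcal/mol, which counts as about the same, both in electronic energy in the gas phase.

Now the barriers themselves, with PBE0-D3(BJ)/def2-SVP placed ahead of those two. Level after level on the same structures (the saddle point and the minima on both sides, from B3LYP-D3(BJ)/def2-SVP), the barrier in electronic energy above the reactant at its lowest located minimum in the gas phase reads 13.4 kcal/mol at B3LYP-D3(BJ)/def2-SVP, 12.4 kcal/mol at PBE0-D3(BJ)/def2-SVP, 13.3 kcal/mol at ωB97X-D/def2-SVP and 12.7 kcal/mol at ωB97X-D/def2-TZVP.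

That leaves the other end of the path, the product `CCC[C@H](C)COB(C)C`. What energy separates it from the reactant? I begin at the level of the geometry, with a -43.9 kcal/mol reaction energy in electronic energy between the reactant and the product, each at its lowest located minimum at B3LYP-D3(BJ)/def2-SVP in the gas phase. The next entry in my notes is a -45.1 kcal/mol reaction energy in electronic energy between the reactant and the product, each at its lowest located minimum at PBE0-D3(BJ)/def2-SVP//B3LYP-D3(BJ)/def2-SVP in the gas phase. Then I write down a -45.9 kcal/mol reaction energy in electronic energy between the reactant and the product, each at its lowest located minimum at ωB97X-D/def2-SVP//B3LYP-D3(BJ)/def2-SVP in the gas phase. The last entry is a -44.5 kcal/mol reaction energy in electronic energy between the reactant and the product, each at its lowest located minimum at ωB97X-D/def2-TZVP//B3LYP-D3(BJ)/def2-SVP in the gas phase.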